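`C[C:7]1=[CH:9][CH2:10][S:8](=O)(=O)[CH2:2][CH:6]=[C:3]1C>>C/[C:7]([CH:9]=[CH2:10])=[C:3](\C)[CH:6]=[CH2:2].O=[S:8]=O`

`CCOC(=O)[C:7]1=[CH:9][CH2:10][S:8](=O)(=O)[CH2:2][CH:6]=[C:3]1C>>CCOC(=O)/[C:7]([CH:9]=[CH2:10])=[C:3](\C)[CH:6]=[CH2:2].O=[S:8]=O`

Taken from left to right as drawn, the one reaction is a cheletropic loss of sulfur dioxide from a 2,7-dihydrothiepine 1,1-dioxide to a hexa-1,3,5-triene whose middle double bond is cis along the chain and so is the other.

The single change between the two structures is the group on C7: a methyl group in the methyl member, an ethoxycarbonyl group in the ethoxycarbonyl member, joined to C7 through its carbonyl carbon. The left-hand side of each reaction holds one molecule, a seven-membered ring with one sulfur atom that carries two oxygens. The right-hand side holds two molecules: an open-chain triene and sulfur dioxide.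

The bonds are the same in both members. C10-S8 and C2-S8 break, and S8 keeps its two oxygens as the whole of the second product. C10-C9, C7-C3 and C6-C2 each rise to a double bond. C9-C7 and C3-C6 each drop to a single bond. The carbon chain from C10 to C2 is therefore an unbroken run of double, single, double, single and double bonds on the right-hand side.

The changed group stands on C7 on both sides of each reaction. C7 is an end of C9-C7 and of C7-C3, and on the right-hand side it is one end of the middle double bond of the triene. Neither carbon of the two broken bonds carries the group: along the carbon chain, C10 lies two bonds from C7, and C2 lies three bonds from it.

Which member has the lower, that is the more negative, reaction energy is said only for differences above 1.0 kcal/mol; the four numbers rest on the structures optimised at B3LYP-D3(BJ)/def2-SVP, on which the harmonic frequencies are computed at the same level; the level B3LYP-D3(BJ)/def2-SVP and the gas phase are common to the four reaction energies; both reaction energies are defined alike: the difference between the separate, relaxed molecules of the two sides, with the left-hand side subtracted; in the free energies the temperature is 298.15 K and each molecule is an ideal gas at 1 atm; both reactions split one molecule into two; the entropy gained with the new free motion enters only the free energy, with a minus sign.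

Taken in electronic energy, the reaction energy is 16.4 kcal/mol in the methyl member's case and 18.5 kcal/mol in the ethoxycarbonyl member's, so that the methyl member lies 2.1 kcal/mol lower.

In free energy the reaction energy of the methyl member is -1.5 kcal/mol and that of the ethoxycarbonyl member 0.5 kcal/mol; the methyl member's reaction energy is the lower of the two, by 2.0 kcal/mol.

Subtracting the methyl member's reaction energy from the ethoxycarbonyl member's gives the energy of a formal exchange: the ethoxycarbonyl member's reaction forwards, the methyl member's backwards.

The shifts from electronic energy to free energy are -17.9 kcal/mol (the methyl member) and -18.0 kcal/mol (the ethoxycarbonyl member); that takes the difference from +2.1 kcal/mol to +2.0 kcal/mol: a change of 0.1 kcal/mol.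

For this class the count runs over 128 pairs, which draw on 92 reactions: one reaction energy shifts by 17.9 kcal/mol and a pair's difference by 0.3 kcal/mol (median sizes); in eight pairs out of ten the difference changes by 0.7 kcal/mol at most; a lower member is named in electronic energy in 82 pairs; in free energy that member stays lower in 75, gives way in none, and the call is too close in 7; that count includes this pair.

For a pair of the class that was not counted, estimate the difference in free energy by the one in electronic energy; eight times out of ten the two lie within 0.7 kcal/mol; the lower member stays the lower in 75 of 82 pairs that can be ranked; for a single reaction energy the median shift is 17.9 kcal/mol, two times the difference's 0.3 kcal/mol or more; the accuracy of the harmonic treatment is not what these counts test.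

Carried over unchanged, this pair's difference would be off by 0.1 kcal/mol, within the 0.7 kcal/mol allowed; and the methyl member keeps the lower reaction energy from electronic energy to free energy.

How often such an estimate holds was counted on some computed cases of the class; for further cases it may hold less often.

With the geometries unchanged, a better level, ωB97M-V/def2-TZVP, gives electronic reaction energies of +25.1 kcal/mol for the methyl member and +25.8 kcal/mol for the ethoxycarbonyl member. By those values the two reaction energies are too close to rank. In free energy, by the same corrections as above, they become +7.2 kcal/mol for the methyl member and +7.8 kcal/mol for the ethoxycarbonyl member, so there the two reaction energies are too close to rank. In free energy the step for the methyl member is therefore uphill, not downhill.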